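`COCc1cccc([C:6]#[N+:9][S-:5])c1.[CH:7]#[CH:1]`

Both reactions start from a benzene ring that carries a chain of three atoms, C6, N9 and S5. C6 is bound to the ring, N9 is drawn with a positive charge and S5 with a negative one. N9 and S5 carry no further group. The partner is acetylene, whose carbons C7 and C1 hold one hydrogen each. Two bonds must form, C6-C7 and S5-C1, and the triple bonds C6-N9 and C7-C1 end up as ring bonds.

Where does the one change sit? The methoxymethyl member is `COCc1cccc([C:6]#[N+:9][S-:5])c1` and the ethoxy member is `CCOc1cccc([C:6]#[N+:9][S-:5])c1`. Both groups stand on the ring, meta to the carbon that bears C6. That puts them away from the reacting atoms: on no atom that gains a bond and next to none. In the methoxymethyl group a methylene links the ring to the oxygen, and in the ethoxy group the oxygen sits directly on the ring.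

What should so distant a change do to the barrier? The forecaster reasoned that any difference would have to come from how the meta group tunes the ring's influence on the dipole. It expected such a group to perturb the frontier orbitals of the dipole only marginally. The forecaster concluded that the two barriers would be the same, with a gap too small to separate the members.

The level is ωB97M-V/def2-TZVP//B3LYP-D3(BJ)/def2-SVP in the gas phase and the energies are given in electronic energy, unless something else is named; a barrier is counted from the separated molecules. The two barriers: the blind forecast that the two barriers would come out about the same does not hold: the barrier in electronic energy above the separated molecules at ωB97M-V/def2-TZVP//B3LYP-D3(BJ)/def2-SVP in the gas phase for the methoxymethyl member, 10.2 kcal/mol, is lower than that for the ethoxy member, 11.4 kcal/mol. The blind forecast of 0.3 kcal/mol for the gap between the two barriers in electronic energy above the separated molecules at ωB97M-V/def2-TZVP//B3LYP-D3(BJ)/def2-SVP in the gas phase came out 0.9 kcal/mol too small. As one difference, the barrier in electronic energy above the separated molecules at ωB97M-V/def2-TZVP//B3LYP-D3(BJ)/def2-SVP in the gas phase of the ethoxy member lies 1.2 kcal/mol above that of the methoxymethyl member.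

What do the two transition states look like? C6 bears the ring with the changed group, and S5 stands at the other end of the chain. The bonds to ask about are C6-C7 and then S5-C1, the two that form. The bond orders are of Wiberg's kind, in the IAO basis and the charges are IAO charges, at B3LYP-D3(BJ)/def2-SVP. At the transition state of the methoxymethyl member, C6-C7 and S5-C1 are about equally far along, and at the transition state of the ethoxy member, C6-C7 and S5-C1 are about equally far along. Set side by side, the two members are about the same in the share of its change in bond order that C6-C7 has made, the share of its change in bond order that S5-C1 has made, the charge on C6, the charge on S5, the charge on C7 and the charge on C1, all at the transition state. The transition state is early in both members.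

Where does the step end? The product `COCc1cccc(-[c:6]2[cH:7][cH:1][s:5][n:9]2)c1` and its ethoxy counterpart `CCOc1cccc(-[c:6]2[cH:7][cH:1][s:5][n:9]2)c1` each have a five-membered ring. The aryl group stays on C6. The reaction energy in electronic energy between the separate, relaxed molecules of the two sides at ωB97M-V/def2-TZVP//B3LYP-D3(BJ)/def2-SVP in the gas phase for the methoxymethyl member, -88.4 kcal/mol, and that for the ethoxy member, -88.2 kcal/mol, are about the same.

And how do the barriers look at the level of the geometries? The barrier in electronic energy above the separated molecules at B3LYP-D3(BJ)/def2-SVP in the gas phase for the methoxymethyl member, 6.3 kcal/mol, and that for the ethoxy member, 7.3 kcal/mol, are about the same.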